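`[H]/N=[CH:9]\[C@@H:7](N)[C@H:4](C)[CH:1]=O`

You have one bond to make, C1-C9, and two to break, C7-C9 and C4-C1, in this step: `[H]/N=[CH:9]\[C@@H:7](N)[C@H:4](C)[CH:1]=O>>C/[CH:4]=[CH:7]/N.[H]/N=[CH:9]\[CH:1]=O`. The bonds that change in this step: a carbon-carbon bond forms, two carbon-carbon bonds break and a carbon-carbon single bond becomes a double bond; the members of its class, steps that start from one molecule, drawn from two public data sets and recomputed here, share this pattern. Of a structure only the changing bonds, and which of them have an atom in common, decide on membership; 10 non-hydrogen atoms is the largest member's size.

What is the starting molecule? Read it along its chain of four carbons: C9, C7, C4, C1. C9 is an imine carbon: it carries one hydrogen and a double bond to a nitrogen that bears a hydrogen of its own. C7 is a stereocentre with an amino group and one hydrogen. C4 is a second stereocentre, with a methyl group and one hydrogen. C1 ends the chain as an aldehyde carbon, with a double bond to oxygen and one hydrogen. Which atoms react? The reacting atoms C1, C4, C7 and C9 form a ring of four atoms at the saddle point. And what comes out? Two molecules. In `C/[CH:4]=[CH:7]/N`, C7-C4 rises to a double bond, with C7 now bearing the amino group and one hydrogen, and C4 the methyl group and one hydrogen. In `[H]/N=[CH:9]\[CH:1]=O`, the new bond C1-C9 joins the imine carbon directly to the aldehyde carbon.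

In this class one molecule passes through the saddle point; its barriers here are measured from the minimum at the reactant end of the path, at B3LYP-D3(BJ)/def2-SVP, on that level's own geometries and harmonic frequencies, the gas ideal at 1 atm, 298.15 K. Zero-point energy, thermal enthalpy and entropy all change on the way up; the first two changes, and minus the temperature times the third, make the electronic barrier a free energy of activation. This step has an electronic barrier of 56.1 kcal/mol; in free energy it stands at 54.9 kcal/mol: a correction of -1.2 kcal/mol. Among 406 steps of this class the correction runs from -3.5 kcal/mol to -1.0 kcal/mol in four cases of five, with -2.1 kcal/mol as its median; the step told here lies inside that range. With 2.1 kcal/mol taken off, the electronic barrier met the barrier in free energy within 1.4 kcal/mol in at least four of five counted steps; the same serves for a further step of the class. 56.1 kcal/mol less 2.1 kcal/mol leaves 54.0 kcal/mol; computed: 54.9 kcal/mol; the gap, 0.9 kcal/mol, lies inside the margin.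

How often such an estimate holds was counted on some computed cases of the class; for further cases it may hold less often.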